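`COC(=O)C[N+:2]([B-:7](F)(F)[CH2:6][CH:9]=[CH2:4])=[CH2:8]`

Notes to self on this one, reading the atoms as drawn. B7 carries two fluorines and an allyl chain, bound through C6, with C9 next along and C4 as the terminal methylene. On the left, C4 and C9 share the double bond, and C6 is a methylene tied to boron. B7 is also bonded to N2, and the formal charges are positive on N2 and negative on B7. N2 carries a methylene with the methyl ester on it, and N2 is double-bonded to the methylene C8. So C8 and C4 are the two ends of the chain C8, N2, B7, C6, C9, C4.

The step as drawn: `COC(=O)C[N+:2]([B-:7](F)(F)[CH2:6][CH:9]=[CH2:4])=[CH2:8]>>COC(=O)C[N:2]([B:7](F)F)[CH2:8][CH2:4][CH:9]=[CH2:6]`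

As drawn, from left to right, this step is a transfer of the allyl group from boron to the imine carbon within the adduct of an allylborane with an imine, over a ring of six, giving an aminoborane.

Comparing the two sides: C4-C8 forms and C6-B7 breaks. C9-C6 rises to a double bond, C4-C9 drops to a single bond, and N2-C8 drops to a single bond too. B7-N2 is drawn single on both sides. On the right, B7 still has both fluorines, N2 still has the ester arm, neither atom has a formal charge, and the chain on N2 runs C8, C4, C9, C6.

Conventions for the numbers: what follows is electronic energy at B3LYP-D3(BJ)/def2-SVP in the gas phase, with each barrier counted from the minimum at the reactant end of the path, wherever nothing else is named. Also, by bond order is meant the Wiberg bond order in the IAO basis.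

In the calculation, the reacting atoms at the transition state form a ring of six, a boat. The path has a single stage.

Where does the transition state lie? The transition state comes at 46% of the stretch of the path in which the bonds change. Judged by how far the bond changes have come, the transition state is early.

The atoms to watch are C4, C8, C6 and B7: at 46% of the stretch of the path in which the bonds change, the electronic energy at B3LYP-D3(BJ)/def2-SVP in the gas phase is 9.0 kcal/mol above the minimum at the reactant end of the path, with C4-C8 at 2.13 Å (bond order 0.43), C6-B7 at 1.88 Å (0.54).

How high is that climb? The climb comes out as a 9.0 kcal/mol barrier in electronic energy above the minimum at the reactant end of the path at B3LYP-D3(BJ)/def2-SVP in the gas phase. Alongside it stands a 12.9 kcal/mol barrier in electronic energy above the minimum at the reactant end of the path at ωB97M-V/def2-TZVP//B3LYP-D3(BJ)/def2-SVP in the gas phase.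

Do C4-C8 and C6-B7 change together or one after the other? Along the path C4-C8 and C6-B7 change together.

Then the same two bonds again, C4-C8 and C6-B7: at 98% of the stretch of the path in which the bonds change, the electronic energy at B3LYP-D3(BJ)/def2-SVP in the gas phase is 17.6 kcal/mol below the minimum at the reactant end of the path, with C4-C8 at 1.59 Å (bond order 0.95), C6-B7 at 2.56 Å (0.06).

From the point at 98% of that stretch the energy has 10.0 kcal/mol yet to fall to the minimum at the product end of the path. For the whole step, the calculation has a -27.6 kcal/mol reaction energy in electronic energy between the minima at the two ends of the path at B3LYP-D3(BJ)/def2-SVP in the gas phase.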